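`Cl[C:4]([CH:3]=[CH2:9])=[CH2:7].O=C(C(F)(F)F)[CH:6]=[CH2:2]`

Same in both reactions: the partner `[CH2:2]=[CH:6]C(=O)C(F)(F)F`, a vinyl ketone carrying a trifluoromethyl group, and a diene chain running C9, C3, C4, C7. C9-C2 and C7-C6 are the two new bonds, and the ring of the product has six members. C6 carries the ketone; C2 is a methylene end.

What differs is the group on C4: chlorine in the chloro member `[CH2:9]=[CH:3][C:4](=[CH2:7])Cl`, a methyl group in the methyl member `[CH2:9]=[CH:3][C:4](=[CH2:7])C`. C4 gets no new bond itself. It is bonded to C7, which does, and C3 stands between C4 and C9.

Open questions. What does this one swap do to the barrier? Does the distance C7-C6, right beside the group, respond at the transition state? Does C9-C2, at the other end of the diene, respond too? Where does each reaction end?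

Ground rule for these notes: unless something else is named, an energy here is an electronic energy at ωB97M-V/def2-TZVP on geometries from B3LYP-D3(BJ)/def2-SVP in the gas phase, and a barrier is counted from the separated molecules. Barrier first. Going from the methyl member to the chloro member raises the barrier in electronic energy above the separated molecules at ωB97M-V/def2-TZVP//B3LYP-D3(BJ)/def2-SVP in the gas phase by 2.4 kcal/mol, from 11.4 kcal/mol to 13.8 kcal/mol.

Now the transition states, one bond at a time, starting beside the group with C7-C6. C7-C6 at the transition state of the methyl member, 2.70 Å, is longer than that bond at the transition state of the chloro member, 2.62 Å. Then C9-C2 and the progress of both bonds, where one note applies: the bond orders are of Wiberg's kind, in the IAO basis, at B3LYP-D3(BJ)/def2-SVP. The two members are about the same in the C9-C2 distance, the share of its change in bond order that C9-C2 has made and the share of its change in bond order that C7-C6 has made, all at the transition state. Within each member, which of the two new bonds has come further? C9-C2 is further along than C7-C6 at the transition state of the chloro member, and C9-C2 is further along than C7-C6 at the transition state of the methyl member. Along the path, the transition state is early in both members.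

In the drawn product C3-C4 rises to a double bond, while C9-C3, C4-C7 and C2-C6 drop to single bonds. The reaction energy in electronic energy between the separate, relaxed molecules of the two sides at ωB97M-V/def2-TZVP//B3LYP-D3(BJ)/def2-SVP in the gas phase for the methyl member, -47.2 kcal/mol, and that for the chloro member, -47.2 kcal/mol, are about the same.

And how does the barrier line up with the C7-C6 distance at the transition state?

In this pair the lower barrier in electronic energy above the separated molecules at ωB97M-V/def2-TZVP//B3LYP-D3(BJ)/def2-SVP in the gas phase goes with the longer C7-C6 distance at the transition state.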